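`C[Si](C)(C)/[CH:3]=[CH:7]/[CH2:8][B:4](Cl)Cl>>C[Si](C)(C)[C@H:3]([CH:7]=[CH2:8])[B:4](Cl)Cl`

`Cl[B:4](Cl)[CH2:8]/[CH:7]=[CH:3]/C1CCC1>>Cl[B:4](Cl)[C@@H:3](C1CCC1)[CH:7]=[CH2:8]`

Each of the two reactions drawn here, read from left to right, is a 1,3-borotropic shift of an allylboron compound.

One group separates the two structures: the trimethylsilyl member carries a trimethylsilyl group on C3, and the cyclobutyl member carries a cyclobutyl group on the same atom. The trimethylsilyl group is a silicon atom with three methyl groups; the cyclobutyl group is a four-membered carbon ring. C3 is itself a reacting atom: it gains the bond to boron. Each reactant has a chain of three carbons, C8, C7 and C3. C8 is a methylene carbon bearing boron B4, which also holds two chlorine atoms. C7 and C3 are joined by the double bond, and each of them carries one hydrogen. In both members B4-C3 forms and B4-C8 breaks in the same step. Along the chain, C7-C3 drops to a single bond and C8-C7 rises to a double bond. Each product has the dichloroboryl group on C3, beside the group that differs. C3 also bears one hydrogen and a vinyl group made of C7 and C8, with C8 as its methylene end. C3 is drawn as a stereocentre in both products.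

Each structure is the one optimised in the gas phase, with the solvent model added by a single-point calculation; no lower barrier is named where the two lie within 1.0 kcal/mol; every barrier below is an electronic energy at B3LYP-D3(BJ)/def2-SVP; a barrier means, for both members, the height above the reactant at its lowest located minimum.

The barriers in the gas phase are 21.2 kcal/mol for the trimethylsilyl member and 23.8 kcal/mol for the cyclobutyl member; the trimethylsilyl member's is the lower by 2.6 kcal/mol.

The trimethylsilyl member's barrier stands at 18.4 kcal/mol and the cyclobutyl member's at 20.7 kcal/mol in a conductor-like polarizable continuum model of acetonitrile: the trimethylsilyl member has the lower barrier, by 2.3 kcal/mol.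

Between the gas phase and the conductor-like model of acetonitrile the two barriers move by -2.8 kcal/mol (the trimethylsilyl member) and -3.1 kcal/mol (the cyclobutyl member); the gap between the two, counted as the cyclobutyl member's barrier less the trimethylsilyl member's, changes from +2.6 kcal/mol to +2.3 kcal/mol, by 0.3 kcal/mol.

For the 90 pairs counted in this class, which 91 reactions make up, the sizes of the moves have these medians: 0.5 kcal/mol for a barrier, 0.2 kcal/mol for a gap; for eight of ten gaps the move is 0.4 kcal/mol or less; 56 of the pairs have a gap that is called in the gas phase: in the conductor-like model of acetonitrile the order is kept in 54 of these, turned round in none and too close to call in 2; this pair is one of those counted.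

For a further pair of this class, the gap in the conductor-like model of acetonitrile is estimated as the gap in the gas phase, plus or minus 0.4 kcal/mol in eight cases of ten; the barriers themselves move at least twice as far: 0.5 kcal/mol in the median against 0.2 kcal/mol; these numbers are on the change of medium alone, not on how true the continuum model is.

Here the gap moves by 0.3 kcal/mol, which is within the allowance of 0.4 kcal/mol; the pair's order holds: the trimethylsilyl member has the lower barrier in the gas phase and in the conductor-like model of acetonitrile.

How often such an estimate holds was counted on some computed cases of the class; for further cases it may hold less often.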